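`COC(=O)[C:7]1=[C:9](Cl)[O:5][C:4](=[O:6])[C:3]1=[O:8]`

Let us begin with the ring on the board. It has five members. C7 carries the ester group, and its neighbour C9 carries the chlorine. O5 joins C9 to C4, C4 bears O6 as a carbonyl oxygen, and C3 bears O8 and closes the ring back to C7. Here is the step we want to think through: `COC(=O)[C:7]1=[C:9](Cl)[O:5][C:4](=[O:6])[C:3]1=[O:8]>>COC(=O)[C:7]([C:9](Cl)=[O:5])=[C:3]=[O:8].[C-:4]#[O+:6]`.

The step drawn here, read from left to right, is a loss of carbon monoxide from a furan-2,3-dione to an alpha-oxoketene.

Comparing the two sides, we see that O5-C4 and C4-C3 break, and C4 leaves with O6 as carbon monoxide. In the open fragment, C3-C7 rises to a double bond, O5-C9 rises to a double bond, and C7-C9 drops to a single bond.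

How high should the climb be? The forecaster reasoned that the barrier should mainly reflect the cost of stretching two sigma bonds. It expected the weaker C4-C3 bond to stretch ahead of O5-C4. And how should the two sides balance? The forecaster reasoned that two lost sigma bonds would be set against a carbonyl pi bond, a carbon-carbon pi bond and the extra bond of carbon monoxide, mistakenly leaving out the C7-C9 pi bond, which is also lost. It concluded that the electronic reaction energy would be near balance and uphill.

Before any energy goes on the board, we fix the count: barriers are counted from the reactant at its lowest located minimum; unless something else is named they are given in electronic energy, in the gas phase, at ωB97M-V/def2-TZVP//B3LYP-D3(BJ)/def2-SVP.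

The step from reactant to saddle point carries a barrier in electronic energy above the reactant at its lowest located minimum at ωB97M-V/def2-TZVP//B3LYP-D3(BJ)/def2-SVP in the gas phase that comes to 21.1 kcal/mol. The blind forecast of 31.0 kcal/mol for the barrier in electronic energy above the reactant at its lowest located minimum at ωB97M-V/def2-TZVP//B3LYP-D3(BJ)/def2-SVP in the gas phase was 9.9 kcal/mol too high.

We take this bare electronic number as our start and walk through the other kinds of energy. With zero-point energy included, we arrive at a barrier in electronic energy with zero-point energy above the reactant at its lowest located minimum at ωB97M-V/def2-TZVP//B3LYP-D3(BJ)/def2-SVP in the gas phase that comes to 18.5 kcal/mol. Enthalpy comes next, with a barrier in enthalpy above the reactant at its lowest located minimum at ωB97M-V/def2-TZVP//B3LYP-D3(BJ)/def2-SVP in the gas phase that comes to 19.2 kcal/mol.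

The free energy of activation is the difference in Gibbs free energy between the saddle point and the reactant, the quantity that enters the rate of the step.

The harmonic treatment gives us a barrier in free energy (harmonic, 1 atm) above the reactant at its lowest located minimum at ωB97M-V/def2-TZVP//B3LYP-D3(BJ)/def2-SVP in the gas phase that comes to 17.1 kcal/mol. Turning to the low modes, we write down a barrier in free energy (low modes after Grimme, 1 atm) above the reactant at its lowest located minimum at ωB97M-V/def2-TZVP//B3LYP-D3(BJ)/def2-SVP in the gas phase that comes to 17.7 kcal/mol. For the other standard state, our board carries a barrier in free energy (harmonic, 1 M) above the reactant at its lowest located minimum at ωB97M-V/def2-TZVP//B3LYP-D3(BJ)/def2-SVP in the gas phase that comes to 17.1 kcal/mol and a barrier in free energy (low modes after Grimme, 1 M) above the reactant at its lowest located minimum at ωB97M-V/def2-TZVP//B3LYP-D3(BJ)/def2-SVP in the gas phase that comes to 17.7 kcal/mol.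

Where else can the count start? The second zero on our board gives a barrier in electronic energy above the minimum at the reactant end of the path at ωB97M-V/def2-TZVP//B3LYP-D3(BJ)/def2-SVP in the gas phase that comes to 21.1 kcal/mol.

Now we turn to where the step leads. The calculation gives a reaction energy in electronic energy between the separate, relaxed molecules of the two sides at ωB97M-V/def2-TZVP//B3LYP-D3(BJ)/def2-SVP in the gas phase that comes to 1.7 kcal/mol. The blind forecast of 4.0 kcal/mol for the reaction energy in electronic energy between the separate, relaxed molecules of the two sides at ωB97M-V/def2-TZVP//B3LYP-D3(BJ)/def2-SVP in the gas phase was 2.3 kcal/mol too high. We also note a reaction energy in electronic energy between the minima at the two ends of the path at ωB97M-V/def2-TZVP//B3LYP-D3(BJ)/def2-SVP in the gas phase that comes to 0.8 kcal/mol. Beside it we place a reaction energy in electronic energy between the minima at the two ends of the path at B3LYP-D3(BJ)/def2-SVP in the gas phase that comes to 5.7 kcal/mol.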